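`[CH:6]#[N+:9][S-:5].C[C:8](C)=[CH:2]c1ncco1`

Notes to self on this step, structures first. C6 is the lone carbon of the small partner: it carries one hydrogen and is drawn triple-bonded to N9, which has a formal positive charge. N9 is joined to S5, and S5 holds the formal negative charge and has no further neighbour. On the other partner the double bond runs between C8 and C2. C8 carries two methyl groups, and C2 carries one hydrogen and the oxazole ring. That ring has five atoms, one nitrogen and one oxygen among them, and it is joined through the carbon between those two. So one end of the double bond has two methyl groups and the other has a ring and a hydrogen.

The whole reaction as drawn: `[CH:6]#[N+:9][S-:5].C[C:8](C)=[CH:2]c1ncco1>>C[C:8]1(C)[CH:6]=[N:9][S:5][C@@H:2]1c1ncco1`. As drawn, from left to right, this step is a 1,3-dipolar cycloaddition of a nitrile sulfide to an alkene.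

Reading the drawing across, two bonds form, C6-C8 and S5-C2. C8-C2 drops to a single bond. C6-N9 is drawn triple on the left and double on the right. The product holds a new ring of five atoms, with the oxazole ring as a substituent on it. In that new ring C8 keeps both methyl groups and sits between C6 and C2, and S5 sits between N9 and C2.

Open points for the path: where the transition state lies, how high the barrier is, and how the two new bonds share out their change. What follows is electronic energy at B3LYP-D3(BJ)/def2-SVP in the gas phase wherever nothing else is named, with each barrier counted from the complex of the two partners. The charges are IAO charges and the bond orders are of Wiberg's kind, in the IAO basis.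

Watch C6-C8 and S5-C2: at 3% of the stretch of the path in which the bonds change the electronic energy at B3LYP-D3(BJ)/def2-SVP in the gas phase is 12.7 kcal/mol above the complex of the two partners, with C6-C8 at 2.54 Å (bond order 0.07), S5-C2 at 3.09 Å (0.05).

Where does the transition state lie? The transition state lies at 24% of the stretch of the path in which the bonds change, and judged by how far the bond changes have come, the transition state is early.

How high is the barrier? The climb comes out as a 16.9 kcal/mol barrier in electronic energy above the complex of the two partners at B3LYP-D3(BJ)/def2-SVP in the gas phase, next to a 20.5 kcal/mol barrier in electronic energy above the complex of the two partners at ωB97M-V/def2-TZVP//B3LYP-D3(BJ)/def2-SVP in the gas phase.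

Do C6-C8 and S5-C2 change together or one after the other? Along the path S5-C2 lags behind C6-C8. C6-C8 is half changed at 32% of the stretch of the path in which the bonds change, and S5-C2 is half changed at 51% of that stretch. The path runs in one stage.

Now C6-C8 and S5-C2 again: at 97% of the stretch of the path in which the bonds change the electronic energy at B3LYP-D3(BJ)/def2-SVP in the gas phase is 18.2 kcal/mol below the complex of the two partners, with C6-C8 at 1.53 Å (bond order 0.95), S5-C2 at 2.12 Å (0.81). The point at 97% of that stretch is not the path's end: its energy stands 8.4 kcal/mol above the minimum at the product end of the path. The calculation gives a reaction energy in electronic energy between the minima at the two ends of the path at B3LYP-D3(BJ)/def2-SVP in the gas phase that comes to -26.6 kcal/mol. B3LYP-D3(BJ)/def2-SVP puts this step's reaction energy too high: on the same geometries ωB97M-V/def2-TZVP gives -37.9 kcal/mol.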